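`Fc1cccc([C@@H:9]2[CH2:5][C@@H:8]3[CH:7]=[CH:10][C@H:3]2[CH:4]=[CH:6]3)c1`

The fluorophenyl ring sits on C9 and its neighbour C5 is a plain methylene: `Fc1cccc([C@@H:9]2[CH2:5][C@@H:8]3[CH:7]=[CH:10][C@H:3]2[CH:4]=[CH:6]3)c1>>Fc1cccc([CH:9]=[CH2:5])c1.[cH:8]1[cH:7][cH:10][cH:3][cH:4][cH:6]1`. C9 is bonded to the bridgehead C3, and C5 is bonded to the bridgehead C8. Each bridgehead carries one hydrogen, and two ring double bonds, C7-C10 and C4-C6, run between them. Reading across the arrow, C8-C5 and C3-C9 break, C9-C5 rises to a double bond, and the six ring carbons C3, C4, C6, C7, C8 and C10 end up as benzene.

The step drawn here, read from left to right, is a retro-Diels-Alder loss of an alkene from a bicyclooctadiene to an arene.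

What might a chemist make of this from the drawing alone? The forecaster reasoned that the fluorophenyl ring on C9 should ease the breaking of C3-C9. It thought that the benzene ring taking shape should also help on the way up. The forecaster judged that two strong carbon-carbon single bonds would have to be largely broken before that help was fully available. For the overall energy, the forecaster reasoned that the gain from benzene and the conjugated styrene would be set against the two lost single bonds. It expected these terms to largely cancel. It thought that conjugation of the vinyl group with the fluorophenyl ring should tip the balance a little toward the products.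

So how high is the climb? Barriers are counted from the reactant at its lowest located minimum; unless something else is named they are given in electronic energy, in the gas phase, at ωB97M-V/def2-TZVP//B3LYP-D3(BJ)/def2-SVP. The calculation finds a 31.8 kcal/mol barrier in electronic energy above the reactant at its lowest located minimum at ωB97M-V/def2-TZVP//B3LYP-D3(BJ)/def2-SVP in the gas phase. The blind forecast of 33.0 kcal/mol for the barrier in electronic energy above the reactant at its lowest located minimum at ωB97M-V/def2-TZVP//B3LYP-D3(BJ)/def2-SVP in the gas phase was 1.2 kcal/mol too high, which counts as a hit.

That is one saddle point, and a chemist will meet it quoted in several ways. Counting zero-point energy, the figure is a 29.3 kcal/mol barrier in electronic energy with zero-point energy above the reactant at its lowest located minimum at ωB97M-V/def2-TZVP//B3LYP-D3(BJ)/def2-SVP in the gas phase. The enthalpy of activation is the heat that has to be put in at constant pressure to take the reactant up to the saddle point. Here that comes to a 29.7 kcal/mol barrier in enthalpy above the reactant at its lowest located minimum at ωB97M-V/def2-TZVP//B3LYP-D3(BJ)/def2-SVP in the gas phase. Free energy brings a 28.9 kcal/mol barrier in free energy (harmonic, 1 atm) above the reactant at its lowest located minimum at ωB97M-V/def2-TZVP//B3LYP-D3(BJ)/def2-SVP in the gas phase. Treating the low modes differently gives a 29.0 kcal/mol barrier in free energy (low modes after Grimme, 1 atm) above the reactant at its lowest located minimum at ωB97M-V/def2-TZVP//B3LYP-D3(BJ)/def2-SVP in the gas phase. Changing the standard state brings a 28.9 kcal/mol barrier in free energy (harmonic, 1 M) above the reactant at its lowest located minimum at ωB97M-V/def2-TZVP//B3LYP-D3(BJ)/def2-SVP in the gas phase. With both changes the figure is a 29.0 kcal/mol barrier in free energy (low modes after Grimme, 1 M) above the reactant at its lowest located minimum at ωB97M-V/def2-TZVP//B3LYP-D3(BJ)/def2-SVP in the gas phase.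

From where is the count made? Starting at the end of the path itself, the calculation has a 31.6 kcal/mol barrier in electronic energy above the minimum at the reactant end of the path at ωB97M-V/def2-TZVP//B3LYP-D3(BJ)/def2-SVP in the gas phase.

Now to where the step leads. The path ends with a -7.1 kcal/mol reaction energy in electronic energy between the minima at the two ends of the path at ωB97M-V/def2-TZVP//B3LYP-D3(BJ)/def2-SVP in the gas phase. The same path also carries a -13.8 kcal/mol reaction energy in electronic energy between the minima at the two ends of the path at B3LYP-D3(BJ)/def2-SVP in the gas phase. The two products show a -2.8 kcal/mol reaction energy in electronic energy between the separate, relaxed molecules of the two sides at ωB97M-V/def2-TZVP//B3LYP-D3(BJ)/def2-SVP in the gas phase. The blind forecast of -2.0 kcal/mol for the reaction energy in electronic energy between the separate, relaxed molecules of the two sides at ωB97M-V/def2-TZVP//B3LYP-D3(BJ)/def2-SVP in the gas phase was 0.8 kcal/mol too high, which counts as a hit.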